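`CC(C)(C)[C:8]1=[CH:3][C@:4]2(C(F)(F)F)[C:11](=O)[O:9][C@H:6]1[CH:2]=[CH:5]2`

C4 carries the trifluoromethyl group and is bonded to C11, the carbonyl carbon of the bridge. C6 carries one hydrogen, is bonded to the bridge oxygen O9, and stands next to C8, which bears the tert-butyl group. Read from left to right, the drawing is `CC(C)(C)[C:8]1=[CH:3][C@:4]2(C(F)(F)F)[C:11](=O)[O:9][C@H:6]1[CH:2]=[CH:5]2>>O=[C:11]=[O:9].CC(C)(C)[c:8]1[cH:6][cH:2][cH:5][c:4](C(F)(F)F)[cH:3]1`.

As drawn, from left to right, this step is a retro-Diels-Alder loss of carbon dioxide from the bicyclic adduct of a 2-pyrone and an alkyne.

C4-C11 and C6-O9 break. The bridge leaves as `O=C=O`, and the carbon ring stays behind as `CC(C)(C)c1cccc(C(F)(F)F)c1`.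

From these structures the forecaster reasoned that C6-O9 should stretch ahead of C4-C11, since the carbon-oxygen bond was thought to be the weaker one. Its stretching should leave carboxylate-like character on the departing bridge and cation character at C6. The forecaster reasoned that the alkene bearing the tert-butyl group would stabilise that cation character. Stretching C4-C11 first should put a negative centre at C4 and acylium-like character on C11, which the forecaster judged less favourable. It expected one concerted event with no intermediate and no second stage. The forecaster pictured a strongly exothermic reaction and expected the transition state to sit on the reactant side of the path. The forecaster guessed a figure for the barrier as well.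

For the numbers on the way, barriers are counted from the minimum at the reactant end of the path; unless something else is named they are given in electronic energy, in the gas phase, at B3LYP-D3(BJ)/def2-SVP. Throughout, by bond order is meant the Wiberg bond order in the IAO basis, by charge the IAO charge.

How many stages does the path have? The blind forecast that the path would run in one stage holds: the path has a single stage.

Where does the transition state lie? The transition state lies at 36% of the stretch of the path in which the bonds change. For the bonds C4-C11 and C6-O9, at 36% of the stretch of the path in which the bonds change the electronic energy at B3LYP-D3(BJ)/def2-SVP in the gas phase is 15.3 kcal/mol above the minimum at the reactant end of the path, with C4-C11 at 1.79 Å (bond order 0.61), C6-O9 at 1.92 Å (0.45). As for its position, the blind forecast that the transition state would be early does not hold: judged by how far the bond changes have come at the transition state, 40% on average (under 40% early, over 60% late), the transition state is central; the per cent of the stretch says where it lies on the way, which is another measure.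

Do the two bonds change together or one after the other? C6-O9 is further along than C4-C11 at the transition state. Along the path, C6-O9 is half changed at 36% of the stretch of the path in which the bonds change, and C4-C11 is half changed at 49% of that stretch. The blind forecast that C6-O9 would change before C4-C11 along the path has the numbers leaning in its favour: they put C6-O9 ahead, though not by enough on every measure for a firm call.

How high is the climb? The calculation comes to a barrier in electronic energy above the minimum at the reactant end of the path at ωB97M-V/def2-TZVP//B3LYP-D3(BJ)/def2-SVP in the gas phase that comes to 20.4 kcal/mol. The path's own profile carries a barrier in electronic energy above the minimum at the reactant end of the path at B3LYP-D3(BJ)/def2-SVP in the gas phase that comes to 15.3 kcal/mol. The blind forecast of 24.0 kcal/mol for the barrier in electronic energy above the minimum at the reactant end of the path at B3LYP-D3(BJ)/def2-SVP in the gas phase was 8.7 kcal/mol too high.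

What remains of C4-C11 and C6-O9 toward the close of the stretch? At 97% of the stretch of the path in which the bonds change the electronic energy at B3LYP-D3(BJ)/def2-SVP in the gas phase is 21.9 kcal/mol below the minimum at the reactant end of the path, with C4-C11 at 2.36 Å (bond order 0.08), C6-O9 at 2.36 Å (0.02).

The point at 97% of that stretch is not the path's end: its energy stands 31.0 kcal/mol above the minimum at the product end of the path. The step carries a -52.9 kcal/mol reaction energy in electronic energy between the minima at the two ends of the path at B3LYP-D3(BJ)/def2-SVP in the gas phase.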